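Trust only what the drawing can show, and begin there: `[CH2:2]=[N+:3]=[N-:8].CC(C)(C)[CH:4]=[C:9](C)C>>CC(C)(C)[C@@H:4]1[CH2:2][N:3]=[N:8][C:9]1(C)C`. On the left stands a molecule of three heavy atoms in a row. C2 carries two hydrogens and no other group, N3 in the middle has the positive formal charge, and terminal N8 has the negative one and no substituent. The other partner is a carbon-carbon double bond with unequal ends. C4 bears one hydrogen and a tert-butyl group; C9 bears two methyl groups and no hydrogen. As drawn, from left to right, this step is a 1,3-dipolar cycloaddition of a diazo compound to an alkene.

What must change can be read off the two sides. C2 has to meet C4 and N8 has to meet C9, so the new bonds are C2-C4 and N8-C9. C2-N3 drops to a single bond, and so does C4-C9. The drawn product is a five-membered ring running C2, N3, N8, C9, C4, with the tert-butyl group on C4 and both methyl groups on C9. None of this tells how high anything lies or where along the path anything happens, and the drawing deserves no more credit than that.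

A number is worth only as much as its terms, and those come now. Unless something else is named, barriers are counted from the complex of the two partners and given in electronic energy, in the gas phase, at B3LYP-D3(BJ)/def2-SVP. For the bonds, by bond order is meant the Wiberg bond order in the IAO basis.

Start with the pairs that have to meet, C2 with C4 and N8 with C9. How far apart are they near the start of the stretch in which the bonds change? 4% into the stretch of the path in which the bonds change, the electronic energy at B3LYP-D3(BJ)/def2-SVP in the gas phase stands at 13.0 kcal/mol above the complex of the two partners; C2-C4 is 2.66 Å long (bond order 0.07), N8-C9 is 2.58 Å long (0.05).

Where does the transition state lie? The transition state is reached at 36% of the stretch of the path in which the bonds change.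

How high is that saddle point, asked of two levels and not of one? The saddle point costs a 21.7 kcal/mol barrier in electronic energy above the complex of the two partners at B3LYP-D3(BJ)/def2-SVP in the gas phase. Asked again, the calculation returns a 24.3 kcal/mol barrier in electronic energy above the complex of the two partners at ωB97M-V/def2-TZVP//B3LYP-D3(BJ)/def2-SVP in the gas phase.

Is that place early or late, by a stricter test than position alone? Early or late is judged here by the bond orders: on average the two forming bonds have come 33% of their way at the transition state (early under 40%, late over 60%), which makes it early; the place on the way, in per cent of the stretch, is a second measure. The path has a single stage.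

Back to the same atoms, C2 and C4, N8 and C9. How long are C2-C4 and N8-C9 near the close of the stretch? 98% into the stretch of the path in which the bonds change, the electronic energy at B3LYP-D3(BJ)/def2-SVP in the gas phase stands at 18.3 kcal/mol below the complex of the two partners; C2-C4 is 1.60 Å long (bond order 0.96), N8-C9 is 1.68 Å long (0.85). The path goes on beyond the point at 98% of that stretch: the energy there is still 7.5 kcal/mol above the minimum at the product end of the path. The full step carries a reaction energy that comes to -25.8 kcal/mol in electronic energy between the minima at the two ends of the path at B3LYP-D3(BJ)/def2-SVP in the gas phase. This step's reaction energy is better taken from ωB97M-V/def2-TZVP, which on the same geometries gives -33.6 kcal/mol.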